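A: The forecaster could see the structures, the list of changing bonds, the level and the medium. It could see no number of the calculation. The reaction as drawn is `C=[CH:7][C:9](N)(N)[CH2:1][NH2:2]>>N[C:9](N)=[CH2:1].C=[CH:7][NH2:2]`.

B: Read the chain for me.

A: N2 is bonded to C1, C1 to C9 and C9 to C7. C9 also bears two amino groups, and C7 belongs to the vinyl group. N2-C7 forms, C9-C7 breaks and C1-N2 breaks, while C9-C1 rises to a double bond. The two fragments are `C=C(N)N` and `C=CN`, and the reacting atoms form a ring of four atoms at the transition state.

B: What did the forecaster make of that ring?

A: The forecaster reasoned that an exchange of two sigma bonds through so small a ring would have no low-energy concerted pathway. It reasoned that the orbital phases would not match.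

B: Would the substituents help?

A: The forecaster argued that C9 would ease the climb, since both nitrogen lone pairs could feed the orbital emptying there as C9-C7 stretched. It reasoned that N2 could carry negative character as C1-N2 lengthened. The forecaster thought such a polarized transition state would be friendlier than a biradical one. The forecaster concluded that the amine nitrogen would stay a poor leaving group and a modest nucleophile. It expected the amino groups to lower the barrier only somewhat.

B: And the geometry?

A: The forecaster pictured two bonds breaking and one forming in a single cyclic array. It reasoned that the array would be roughly balanced. The forecaster expected C9-C7 to be stretched longer than C1-N2, since the amino groups on C9 should encourage that bond to be more broken. The forecaster concluded that the transition state would lie centrally along the path.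

B: Then the climb.

A: Barriers are counted from the minimum at the reactant end of the path; unless something else is named they are given in electronic energy, in the gas phase, at ωB97M-V/def2-TZVP//B3LYP-D3(BJ)/def2-SVP. In the calculation, with the saddle point and the minima on both sides kept as optimised at B3LYP-D3(BJ)/def2-SVP, the barrier in electronic energy above the minimum at the reactant end of the path in the gas phase comes to 75.8 kcal/mol at B3LYP-D3(BJ)/def2-SVP, 81.8 kcal/mol at M06-2X/def2-TZVP and 82.2 kcal/mol at ωB97M-V/def2-TZVP. The blind forecast of 56.0 kcal/mol for the barrier in electronic energy above the minimum at the reactant end of the path at ωB97M-V/def2-TZVP//B3LYP-D3(BJ)/def2-SVP in the gas phase was 26.2 kcal/mol too low.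

B: And between the two ends of the path?

A: Between them the calculation has a reaction energy in electronic energy between the minima at the two ends of the path at ωB97M-V/def2-TZVP//B3LYP-D3(BJ)/def2-SVP in the gas phase that comes to 6.8 kcal/mol.

B: What motion carries the saddle point?

A: The optimised structure has a single imaginary frequency of 471i cm-1. Of the stretching of the three forming and breaking bonds in the imaginary mode, C1-N2 makes up 82%.

B: Take the carbon-carbon bond that breaks.

A: The optimised structures give a C9-C7 distance of 1.52 Å at the reactant end of the path and a C9-C7 distance of 1.72 Å at the transition state. The forecast of 2.15 Å for C9-C7 was 0.43 Å too long.

B: Now the carbon-nitrogen bond that breaks.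

A: There the structures have a C1-N2 distance of 1.45 Å at the reactant end of the path and a C1-N2 distance of 1.95 Å at the transition state. The forecast of 2.05 Å for C1-N2 was 0.10 Å too long, which counts as a hit. The guess that C9-C7 would be stretched longer than C1-N2 does not hold.

B: How far has each bond come at the saddle point?

A: Charges are IAO charges and bond orders are Wiberg bond orders in the IAO basis, at B3LYP-D3(BJ)/def2-SVP. On the forming side, N2-C7 has made 78% of its change in bond order at the transition state. Among the breaking bonds, C1-N2 has made 51% of its change in bond order, and C9-C7 has made 30% of its change in bond order. With the forming bond ahead of both, the array is less balanced than forecast. Over the whole set, the three forming and breaking bonds have made 53% of their change in bond order on average.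

B: Where does that put the saddle point on the path?

A: The blind forecast that the transition state would be central holds: the saddle point is central.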